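`c1cccc(CCC(=O)/C=C/[C@H](Cc2ccccc2)[OH:8])c1.C[C:5](=O)[n+:2]1ccc(N(C)C)cc1.C[C:4]([O-:6])=O`

Where do we find H8 at the transition state of this step, and how close to O8 is C5? Let us put the step on the board as drawn: `c1cccc(CCC(=O)/C=C/[C@H](Cc2ccccc2)[OH:8])c1.C[C:5](=O)[n+:2]1ccc(N(C)C)cc1.C[C:4]([O-:6])=O>>O=C(/C=C/[C@@H]([O:8][C:5](C)=O)Cc1ccccc1)CCc1ccccc1.[C:4](=O)(C)[OH:6].c1[n:2]ccc(c1)N(C)C`

The drawing shows an acyl transfer from an acyl pyridinium ion to an alcohol, with a carboxylate taking the proton.

We take the left side slowly. The substrate carries O8 with H8 on it, on a stereocentre that also bears a benzyl group and the alkene chain. In the acetyl dimethylaminopyridinium, the acetyl carbon C5 is bonded to the ring nitrogen N2, and the formal positive charge stands on N2. The acetate bears its formal negative charge on O6, which is bonded to C4. On the right we see an acetate ester at O8, acetic acid and the neutral dimethylaminopyridine. O8-C5 forms and H8-O6 forms. C5-N2 breaks and O8-H8 breaks.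

So we have two centres to watch, H8 and C5. What are the distances around each at the saddle point, and what bonding do those distances carry?

We begin with the proton. At O8 we read O8-H8 measuring 1.00 Å at the reactant end of the path and O8-H8 measuring 1.38 Å at the saddle point. At O6 we find H8-O6 at 1.09 Å in the transition state and H8-O6 measuring 0.97 Å in the path's last minimum.

Now the acetyl carbon. Toward N2 we have C5-N2 measuring 1.46 Å at the start of the path and C5-N2 measuring 1.49 Å in the transition structure. Toward O8 we have O8-C5 at 2.28 Å in the transition structure and O8-C5 measuring 1.37 Å at the product end of the path.

What about the bonding itself? Here we note that GFN2-xTB provided the bond orders, of Wiberg's kind. Around H8 the computation finds O8-H8 with a bond order of 0.24 at the saddle and H8-O6 with a bond order of 0.59. Around C5 the same structure has O8-C5 with a bond order of 0.18 and C5-N2 with a bond order of 0.89. Inside the acetate we find C4-O6 with a bond order of 1.25.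

Now we can turn to the energy. Counting starts at the reactant-side minimum, with gas-phase electronic energy; at the start of the path the molecules lie together as a single complex. A neural network potential named OrbMol v2 yielded both geometries and energies. The potential mimics ωB97M-V with def2-TZVPD. Each electronic energy carries a correction from a small network trained on like steps at the potential's target DFT level.

How high is this step? We find a barrier of 7.2 kcal/mol. And what is the balance of the step as a whole? For that we have a -17.3 kcal/mol reaction energy, from the first minimum to the last, the products staying together as one complex. The start is one located arrangement of the partners, in one conformer, which need not be the lowest. Electronic energies include no zero-point energy, and a hydrogen moves in this step. At the end of this path the pyridine has left the carbon; a shallow tetrahedral adduct on the way is not ruled out at the reference level.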